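`[H]/N=C(\C#N)[NH:1][CH2:8][CH3:7]`

How does the barrier for losing methane from this ethyl compound depend on the kind of calculation, and what should I allow for on a next step of the same sort?

Start with what sits around the reacting atoms as drawn: N1 bears one hydrogen, the ethyl group, and a carbon that holds a cyano group and a double bond to an imine nitrogen, and the ethyl group is the part that reacts: `[H]/N=C(\C#N)[NH:1][CH2:8][CH3:7]>>[H]/N=C(\C#N)[NH+:1]=[CH-:8].[CH4:7]`.

Sorted by what happens to the bonds, this step stands with steps that start from one molecule, from two public data sets, recomputed alike, in which likewise a carbon-hydrogen bond forms, a carbon-carbon bond breaks, a carbon-hydrogen bond breaks and a carbon-nitrogen single bond becomes a double bond. The class takes in which changing bonds share an atom and leaves out all else in a structure; in size the members go up to 10 non-hydrogen atoms.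

Within the ethyl group, C8 is the methylene end, bound to N1, to C7 and to two hydrogens, one of them H8. C7 is the methyl end, with three hydrogens of its own. In this one step, the C8-H8 bond breaks and the C7-H8 bond forms, and the C7-C8 bond breaks as well. C7 and H8 leave as methane. At the saddle point, C7, C8 and H8 form a three-membered ring, and N1 lies outside it. What is new in the other product is the double bond between C8 and N1: N1 now bears a formal positive charge, and C8 bears a formal negative charge and a single hydrogen.

Both barriers are electronic energies in the gas phase, counted from the minimum at the reactant end of the path, on geometries from B3LYP-D3(BJ)/def2-SVP. This step's barrier reads 85.8 kcal/mol at B3LYP-D3(BJ)/def2-SVP and 89.8 kcal/mol at ωB97M-V/def2-TZVP, a move by +4.0 kcal/mol. The 94 steps of its class computed alike show +5.3 kcal/mol in the median for that change, eight of ten between +0.8 kcal/mol and +9.3 kcal/mol: this step lies inside that span. What carries over to a next step computed alike is the barrier at B3LYP-D3(BJ)/def2-SVP plus the class's median, with an allowance of 4.5 kcal/mol, as an estimate of the barrier at ωB97M-V/def2-TZVP: the sum lay that near in eight of ten or more of the steps counted. Taken as it is, this step's barrier at B3LYP-D3(BJ)/def2-SVP misses the one at ωB97M-V/def2-TZVP by 4.0 kcal/mol; with the median added it reads 91.1 kcal/mol and misses by 1.3 kcal/mol: within the allowance. This step is one of the 94 steps counted.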